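Two reactions share the partner `[CH2-:2][N+:6]#[C:7]c1ccccc1`, and they differ in the alkyne: `[CH:5]#[C:8]C1OCCO1` in one, `[CH:5]#[C:8]c1c(F)c(F)c(F)c(F)c1F` in the other. In the shared partner, a phenyl group sits on C7, C7 is triply bonded to N6, and N6 is joined to the methylene end C2. N6 carries a formal positive charge and C2 a formal negative one. Each alkyne has a terminal carbon C5, bearing one hydrogen, and a substituted carbon C8. The reaction of the first member is drawn as `c1ccc([C:7]#[N+:6][CH2-:2])cc1.C1COC([C:8]#[CH:5])O1>>c1ccc([C:7]2=[N:6][CH2:2][CH:5]=[C:8]2C2OCCO2)cc1`. Two bonds form, C7-C8 and C2-C5, and the drawn product of each member carries a five-membered ring. In that ring, C8 and C5 are joined by a double bond, as are C7 and N6. The one change sits directly on C8, an atom that gains a bond. The 1,3-dioxolan-2-yl member has a saturated ring carbon flanked by two oxygens there, and the pentafluorophenyl member has a benzene ring bearing five fluorines.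

From the structures one would expect the filled orbital of the dipole to meet the empty orbital of the alkyne. The forecaster reasoned that the barrier should fall as the alkyne becomes more electron-poor. The forecaster judged the 1,3-dioxolan-2-yl group to act like an alkyl group with a mild inductive pull and no pi system. The pentafluorophenyl group should lower the empty orbital of the alkyne and should stabilize the character developing at C8 through conjugation. The forecaster concluded that the pentafluorophenyl member would have the lower barrier, and it guessed a figure for the gap between the two.

Unless something else is named, an energy here is an electronic energy at ωB97M-V/def2-TZVP on geometries from B3LYP-D3(BJ)/def2-SVP in the gas phase, and a barrier is counted from the complex of the two partners. On the direction of the effect, the blind forecast that the pentafluorophenyl member would have the lower barrier does not hold: the barrier in electronic energy above the complex of the two partners at ωB97M-V/def2-TZVP//B3LYP-D3(BJ)/def2-SVP in the gas phase for the 1,3-dioxolan-2-yl member, 7.8 kcal/mol, is lower than that for the pentafluorophenyl member, 13.5 kcal/mol. The blind forecast of 3.0 kcal/mol for the gap by which the pentafluorophenyl member would lie below the other, both barriers taken in electronic energy above the complex of the two partners at ωB97M-V/def2-TZVP//B3LYP-D3(BJ)/def2-SVP in the gas phase, came out 8.7 kcal/mol too large. Set side by side, the barrier in electronic energy above the complex of the two partners at ωB97M-V/def2-TZVP//B3LYP-D3(BJ)/def2-SVP in the gas phase of the 1,3-dioxolan-2-yl member lies 5.7 kcal/mol below that of the pentafluorophenyl member.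

The two transition states are now the subject. Bond orders are Wiberg bond orders in the IAO basis, at B3LYP-D3(BJ)/def2-SVP. In the calculation, the transition state is early in both members. The varied group stands on C8, and the new bond at that atom, C7-C8, comes up next. The share of its change in bond order that C7-C8 has made at the transition state of the 1,3-dioxolan-2-yl member, 17%, is larger than that at the transition state of the pentafluorophenyl member, 11%. At the other end of the alkyne lies C5, where the new bond C2-C5 forms. There, C2-C5 stands at 25% of its change in bond order at the transition state of the pentafluorophenyl member, while C2-C5 stands at 20% of its change in bond order at the transition state of the 1,3-dioxolan-2-yl member. Within the one member, at the transition state of the 1,3-dioxolan-2-yl member, C2-C5 and C7-C8 are about equally far along. Over both new bonds, the mean share of their change in bond order that the two forming bonds have made at the transition state of the pentafluorophenyl member, 18%, and that at the transition state of the 1,3-dioxolan-2-yl member, 19%, are about the same. On how evenly the two bonds change, the synchronicity at the transition state of the 1,3-dioxolan-2-yl member, 0.94, is larger than that at the transition state of the pentafluorophenyl member, 0.59.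

The end of the path comes next: the reaction energy in electronic energy between the minima at the two ends of the path at ωB97M-V/def2-TZVP//B3LYP-D3(BJ)/def2-SVP in the gas phase for the 1,3-dioxolan-2-yl member, -95.1 kcal/mol, is lower than that for the pentafluorophenyl member, -87.7 kcal/mol. The pair also shows a barrier of 10.4 kcal/mol in electronic energy above the complex of the two partners at B3LYP-D3(BJ)/def2-SVP in the gas phase for the pentafluorophenyl member. Beside it stands a barrier of 6.3 kcal/mol in electronic energy above the complex of the two partners at B3LYP-D3(BJ)/def2-SVP in the gas phase for the 1,3-dioxolan-2-yl member.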